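`C[CH3:7].[H]/N=[C:1](/C)[N:8](O)O`

On C1 of `[H]/N=[C:1](/C)[N:8](O)O` sit a methyl group, an imine nitrogen that bears one hydrogen, and N8, and N8 itself carries two hydroxyl groups. In the ethane partner `C[CH3:7]`, C7 carries H7, two further hydrogens and the second methyl group. The reaction as drawn is `C[CH3:7].[H]/N=[C:1](/C)[N:8](O)O>>[H]/N=[C:1](/C)[CH2:7]C.O[NH:8]O`. In `[H]/N=[C:1](/C)[CH2:7]C`, C1 keeps its methyl group and its imine nitrogen and is now joined to C7. In `O[NH:8]O`, N8 keeps both hydroxyl groups and is now joined to the former H7. Two bonds form, C1-C7 and N8-H7, and two bonds break, C7-H7 and N8-C1. At the transition state the reacting atoms C1, C7, H7 and N8 form a ring of four atoms.

The forecaster reasoned that nothing in the two partners was polar enough for an ionic process. It thought the alkane carbon-hydrogen bond was strong and nonpolar, and it judged the nitrogen with two hydroxyl groups to be a poor acceptor of a hydride or a proton. The forecaster argued that the imine nitrogen and the methyl group on C1 would do little for a bond forming at that carbon. The forecaster pictured a ring with partial bonds on all four edges and poor orbital overlap. It expected the hydroxyl groups to weaken N8-C1 somewhat, but it reasoned that this would leave the cost of the alkane bond uncompensated. The forecaster concluded that the barrier should lie in the range of concerted bond exchanges of alkanes. The forecaster reasoned that the hydrogen was light and mistakenly took it to be already polarized toward N8, though its bond in ethane is essentially nonpolar; from this the forecaster argued that N8-H7 should change before N8-C1. The forecaster reasoned that the bonds gained would about balance the bonds lost, so the transition state should be central. It expected a single saddle and a path in one stage, with no intermediate on the way.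

The path itself comes next, from the reactant end toward the product end. In what comes, energies are given in electronic energy at B3LYP-D3(BJ)/def2-SVP in the gas phase, unless something else is named, and a barrier is counted from the complex of the two partners. Throughout, the bond orders are of Wiberg's kind, in the IAO basis. Four labels are worth following along the stretch in which the bonds change: C1-C7, N8-H7, C7-H7 and N8-C1. For each of them, a length and a bond order are the two things to read.

How do the four reacting atoms stand near the reactant end? At 1% of the stretch of the path in which the bonds change the electronic energy at B3LYP-D3(BJ)/def2-SVP in the gas phase is 22.6 kcal/mol above the complex of the two partners, with C1-C7 at 2.65 Å (bond order 0.01), N8-H7 at 1.93 Å (0.02), C7-H7 at 1.07 Å (0.91), N8-C1 at 1.57 Å (0.89).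

The next place to look at is the top of the climb. Where does the transition state lie? The transition state lies at 58% of the stretch of the path in which the bonds change. What do the four bonds look like at that point? At 58% of the stretch of the path in which the bonds change the electronic energy at B3LYP-D3(BJ)/def2-SVP in the gas phase is 88.1 kcal/mol above the complex of the two partners, with C1-C7 at 2.03 Å (bond order 0.37), N8-H7 at 1.51 Å (0.20), C7-H7 at 1.33 Å (0.37), N8-C1 at 2.13 Å (0.32). The point at 58% of that stretch is not the path's end: its energy stands 91.5 kcal/mol above the minimum at the product end of the path. Overall the path has a reaction energy of -3.4 kcal/mol in electronic energy between the minima at the two ends of the path at B3LYP-D3(BJ)/def2-SVP in the gas phase.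

How high is the saddle? The calculation gives a barrier in electronic energy above the complex of the two partners at B3LYP-D3(BJ)/def2-SVP in the gas phase that comes to 88.1 kcal/mol. Beside it stands a barrier in electronic energy above the complex of the two partners at ωB97M-V/def2-TZVP//B3LYP-D3(BJ)/def2-SVP in the gas phase that comes to 92.7 kcal/mol. The blind forecast of 65.0 kcal/mol for the barrier in electronic energy above the complex of the two partners at B3LYP-D3(BJ)/def2-SVP in the gas phase lies 23.1 kcal/mol under the calculated value.

How far has each bond come at the saddle? N8-C1 is further along than C1-C7 at the transition state, and N8-C1 is further along than N8-H7 at the transition state. At the transition state, C7-H7 is further along than C1-C7, and C7-H7 is further along than N8-H7 at the transition state. On the place of the saddle, the blind forecast that the transition state would be central holds: judged by how far the bond changes have come, the transition state is central.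

Where along the stretch does each bond pass the middle of its change? N8-C1 reaches half of its change at 45% of the stretch of the path in which the bonds change, and C7-H7 reaches half of its change at 55% of that stretch. C1-C7 reaches half of its change at 62% of that stretch, and N8-H7 reaches half of its change at 63% of that stretch. For the pair N8-H7 and N8-C1, the blind forecast that N8-H7 would change before N8-C1 along the path has the numbers leaning against it: they put N8-C1 ahead, though not by enough on every measure for a firm call.

How many stages does the passage have? The forecast that the path would run in one stage holds: the path runs in one stage.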